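Read the reactant `CN(C)[C:4]1([CH3:3])[N:1]=[C:8]1C` as drawn. It is a three-membered ring made of C4, N1 and C8. C4 is the saturated ring carbon, and it carries two groups outside the ring: the methyl carbon C3 and a dimethylamino group. C8 is doubly bonded to N1 and bears one methyl group of its own. In the product `CN(C)[C:4]1=[N:1][C:8]1(C)[CH3:3]` the same three atoms make up the ring, but the substituents are shared out differently. C8 now holds two methyl groups, one of them C3, and C4 keeps only the dimethylamino group.

Setting the two drawings side by side gives the list of changes. C3-C4 breaks. C8-C3 forms. The double bond changes place within the ring: C8-N1 drops to a single bond, and C4-N1 rises to a double bond. The three atoms C3, C4 and C8 form a small ring of their own at the saddle point, so this is a methyl shift between neighbouring ring carbons.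

What would one make of this from the structures alone? The forecaster reasoned that the lone pair of the dimethylamino nitrogen should push into C4 as the methyl group leaves, and that C8 should accept the incoming methyl group. The forecaster pictured a bridged arrangement, with C3 expected to be partly bonded to both ring carbons. It reasoned that a methyl shift in a neutral molecule would cost a good deal of energy even with that push, since the migrating carbon would have to bind to five neighbours at once. The forecaster judged that the product should be well stabilised, so it expected the breaking bond to be stretched only in part and the forming bond to be still long. It also expected the breaking bond to have changed by the greater share of the two.

Now the geometry at the saddle point. The calculation gives 2.35 Å for C3-C4 and 2.42 Å for C8-C3 at the transition state. On the breaking bond: the forecast of 1.95 Å for C3-C4 came out 0.40 Å too short. On the forming bond: the forecast of 2.05 Å for C8-C3 came out 0.37 Å too short.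

How much bonding is left at those distances? A word on terms: by bond order is meant the Wiberg bond order in the IAO basis, by charge the IAO charge, at B3LYP-D3(BJ)/def2-SVP on the data set's geometries. The calculation gives a C3-C4 bond order of 0.22 at the transition state and a C8-C3 bond order of 0.19. On how far each has come: C3-C4 stands at 79% of its change in bond order, and C8-C3 stands at 18% of its change in bond order. On the two changing bonds: the blind forecast that C3-C4 would be further along than C8-C3 at the transition state holds: C3-C4 is further along than C8-C3 at the transition state. Averaged over both, the two forming and breaking bonds have made 48% of their change in bond order on average at the transition state, and the transition state is central.

The two ring bonds to nitrogen are the next thing to look at. There the calculation gives a C8-N1 bond order of 1.31 at the transition state and a C4-N1 bond order of 1.06. Where does the charge sit on the three atoms of the shift? The calculation finds C3 with a charge of -0.69 e, next to C4 with a charge of 0.29 e and C8 with a charge of 0.24 e.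

That leaves the energies. By way of convention, what follows is electronic energy at B3LYP-D3/TZVP in the gas phase wherever nothing else is named, with each barrier counted from the reactant as the data set optimised it on its own. The saddle point and the energies, at B3LYP-D3/TZVP, come from the RGD1 data set, which assigned the saddle point to this reaction with a trained classifier and reports no path followed from it at a DFT level; ours, on the data set's geometries, are the bond orders and charges, at B3LYP-D3(BJ)/def2-SVP. The data set lists this step in the opposite direction: the side told here as the reactant is the one that it lists as the product, and the barrier told here is counted from the data set's own energies of the saddle point and of that side.

How high is the climb? The calculation gives a barrier of 72.9 kcal/mol in electronic energy at B3LYP-D3/TZVP in the gas phase (above the reactant as the data set optimised it on its own). On the barrier: the blind forecast of 38.0 kcal/mol for the barrier in electronic energy at B3LYP-D3/TZVP in the gas phase (above the reactant as the data set optimised it on its own) came out 34.9 kcal/mol too low. For the two sides, the calculation gives a reaction energy in electronic energy at B3LYP-D3/TZVP in the gas phase (between the molecules of the two sides, each as the data set optimised it on its own) that comes to -8.6 kcal/mol. For the way back, the calculation gives an 81.6 kcal/mol reverse barrier in electronic energy at B3LYP-D3/TZVP in the gas phase (above the product as the data set optimised it on its own).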